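How do I read this reaction from its structures, and what can its barrier tell me about another reaction of its class?

Take the drawing in front of you and read it from left to right: `C[C:7]#[N+:5][N-:2]c1ccccc1.C[C:1]#[C:6]CO>>C[c:7]1[n:5][n:2](-c2ccccc2)[c:1](C)[c:6]1CO`. As drawn, from left to right, this step is a 1,3-dipolar cycloaddition of a nitrile imine to an alkyne.

Now go through the groups on the reacting atoms, one molecule at a time. The left-hand molecule has a chain of three atoms, C7, N5 and N2, with a group at either end. C7 carries a methyl group and no hydrogen, and it is joined to N5 by a triple bond. N5 bears the formal positive charge and no substituent. N2 bears the formal negative charge and a phenyl group. The two ends of the chain are different: a carbon with a methyl group at one end, a nitrogen with a phenyl group at the other.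

The right-hand molecule is an alcohol built on a carbon-carbon triple bond, C6-C1. C1 carries a methyl group. C6 carries a hydroxymethyl group, and the drawing leaves the bonds of that group unchanged.

The labels tell you which end meets which. Two bonds form between the molecules. C7-C6 forms, joining the carbon with the methyl group in the chain to the carbon with the hydroxymethyl group. N2-C1 forms, joining the nitrogen with the phenyl group to the methyl-bearing alkyne carbon. No bond breaks. C7-N5 and C6-C1 both stay in place as bonds, and neither is drawn as a triple bond in the product.

The product holds a new five-membered ring of three carbons and two nitrogens. On that ring, C7 and C1 each bear a methyl group, C6 bears the hydroxymethyl group, N2 bears the phenyl group, and N5 bears no substituent. The drawn product carries no formal charges.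

Both barriers count from the separated molecules, at B3LYP-D3(BJ)/def2-SVP in the gas phase, with geometries and harmonic frequencies of that level; in this class two molecules meet at the saddle point. Added here is the change in zero-point energy, the energy that a molecule's vibrations keep even at absolute zero. The barrier goes from 3.8 kcal/mol in electronic energy to 4.7 kcal/mol with zero-point energy: by +0.9 kcal/mol. Four in five of 108 counted reactions of the class show a correction from +0.5 kcal/mol to +1.1 kcal/mol, median +0.8 kcal/mol. For a further reaction of the class: its electronic barrier plus 0.8 kcal/mol, margin 0.3 kcal/mol: enough in at least four of five counted reactions. For this reaction the sum is 4.6 kcal/mol, the computed barrier 4.7 kcal/mol: a gap of 0.1 kcal/mol, inside the margin.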